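The moving part in both molecules is a single bond that joins a benzene ring to a ring holding nitrogen, and the whole motion is a rotation of those rings about it, with every bond kept intact. The neural network potential OrbMol v2 gave geometries and energies. The first molecule is case A, `[CH3:4][c:6]1cc(c([n:1][n:8]1-[c:9]1[cH:2]cc(c[c:5]1[Cl:7])Cl)-c1nnc(Nc2cc(C(F)(F)F)ccc2)s1)=O`, where the bond is N8-C9: N8 lies in a six-membered ring with its neighbour N1 and a carbonyl carbon, and C9 lies in a benzene ring that carries chlorine. The second is case B, `[Cl:14][c:11]1ccc[cH:17][c:10]1-[c:15]1[n:13]/c(=N\c2ccc(Cl)cc2)s[n:12]1[CH3:16]`, where the bond is C15-C10: C15 lies in a five-membered ring between N12 and N13, with a sulfur atom bonded to N12, and C10 lies in a benzene ring. Each shows a biaryl-type turn through the plane. The two axes share a benzene carbon at one end; at the other end they part, with a ring nitrogen in case A and a ring carbon in case B.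

Around N8-C9 of case A, C6 bears a methyl group, N1 is bare, C5 bears a chlorine and C2 bears a hydrogen. At the saddle point C6 of case A faces C2 and N1 faces C5. H4 belongs to the methyl group and H2 to the benzene ring, and these are the atoms to watch on that side. Where C6 of case A passes C2, H4···H2 closes to 1.87 Å in the transition structure; at the transition state, where N1 of case A meets C5, N1···Cl7 is down to 2.73 Å. The twist of one ring against the other of case A reads 2° in the transition structure, against about 80° before the turn and about 80° after the turn, and at the saddle point the torsion angle C6-N8-C9-C5 of case A comes to 177°. N8-C9 of case A is 1.43 Å before the turn, 1.45 Å at the saddle point and 1.43 Å after the turn.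

The same reading applies to the second axis. Of the four atoms beside the axis of case B, C11 bears a chlorine, C17 bears a hydrogen, N12 bears a methyl group and N13 is bare. At the transition state N12 of case B faces C17 and N13 faces C11. Here H16 sits on the methyl group, H17 on the benzene ring, and Cl14 on C11. Where N12 of case B passes C17, H16···H17 closes to 2.00 Å at the saddle point; at the transition state, where N13 of case B meets C11, N13···Cl14 is down to 2.82 Å. The twist about C15-C10 of case B goes from about 65° before the turn to 1° in the transition structure and to about 70° after the turn, and the dihedral angle N12-C15-C10-C11 of case B is 179° in the transition structure. At the transition state the angle N12-C15-C10 of case B comes to 124°; it is 121° before the turn and 120° after the turn. Before the turn C15-C10 of case B is 1.48 Å, at the saddle point 1.49 Å, after the turn 1.48 Å.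

Which of the two axes demands the higher climb? The zero is the first minimum, in gas-phase electronic energy. The calculation places a saddle point 21.7 kcal/mol above the start for case A and gives a barrier of 12.8 kcal/mol for case B. Each barrier comes from one starting conformer only. The end minus the start of case A comes to 0.1 kcal/mol, and the two count as level, and the end minus the start of case B is 0.4 kcal/mol, too little to call one the lower. Case A has the higher barrier, 8.9 kcal/mol above that of case B. The comparison sets a six-membered ring carrying a sulfur-containing five-membered ring and a trifluoromethyl-substituted benzene ring against a five-membered ring whose carbon between sulfur and N13 holds a doubly bonded nitrogen leading to a chlorinated benzene ring. These molecules differ in more than the groups beside the axis. Both figures rest on the start, end and saddle point described above. One saddle point was found for each molecule, and others may exist. In each case the start and end are drawn alike, with the same bonds throughout. The potential imitates ωB97M-V with def2-TZVPD.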